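Notes to self on what "the barrier" means when one saddle point gets quoted as several numbers.

Start with the drawings. In the ketene `O=[C:1]=[C:8](F)F`, C1 carries the oxygen and C8 carries two fluorines. In the terminal alkyne `[CH:5]#[C:7]C(C)(C)C(F)(F)F`, C5 carries the hydrogen. C7 is attached to a quaternary carbon with two methyl groups and a trifluoromethyl group. The whole step as drawn:

`O=[C:1]=[C:8](F)F.CC(C)(C(F)(F)F)[C:7]#[CH:5]>>CC(C)(C(F)(F)F)[C:7]1=[CH:5][C:1](=O)[C:8]1(F)F`

As drawn, from left to right, this step is a [2+2] cycloaddition of a ketene with an alkyne to a cyclobutenone.

Reading the product off the labels, two bonds form: C8-C7 and C1-C5. C7, C5, C1 and C8 make up a four-membered ring, so the substituted alkyne carbon ends up bonded to the difluoro carbon, and the hydrogen-bearing carbon to the carbonyl carbon. C8-C1 drops to a single bond. C5-C7, a triple bond in the alkyne, is a double bond in the ring. The oxygen stays on C1 and both fluorines stay on C8.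

Open questions for me: how high is the saddle point for this step? And what happens to that number as I walk from one kind of energy to the next?

Convention for these notes: here the level is ωB97M-V/def2-TZVP//B3LYP-D3(BJ)/def2-SVP in the gas phase, energies are told in electronic energy and a barrier is measured from the separated molecules, save where something else is named.

Starting from the bare electronic energy, the step has a barrier of 7.2 kcal/mol at ωB97M-V/def2-TZVP//B3LYP-D3(BJ)/def2-SVP in the gas phase, in electronic energy, above the separated molecules. Next on the ladder stands a barrier of 7.6 kcal/mol at ωB97M-V/def2-TZVP//B3LYP-D3(BJ)/def2-SVP in the gas phase, in electronic energy with zero-point energy, above the separated molecules. Enthalpy is the following rung, with a barrier of 7.3 kcal/mol at ωB97M-V/def2-TZVP//B3LYP-D3(BJ)/def2-SVP in the gas phase, in enthalpy, above the separated molecules. Comparing those two kinds directly at the geometry level, the barrier, counted from the separated molecules, moves by 0.1 kcal/mol when enthalpy takes the place of electronic energy at B3LYP-D3(BJ)/def2-SVP in the gas phase: the two values count as about the same.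

Now the free energy, the rung to watch. The harmonic treatment gives a barrier of 19.4 kcal/mol at ωB97M-V/def2-TZVP//B3LYP-D3(BJ)/def2-SVP in the gas phase, in free energy (harmonic, 1 atm), above the separated molecules. Written as a shift, the barrier, counted from the separated molecules, rises by 12.2 kcal/mol when free energy (harmonic, 1 atm) takes the place of electronic energy at B3LYP-D3(BJ)/def2-SVP in the gas phase. Handling the low modes after Grimme brings a barrier of 20.6 kcal/mol at ωB97M-V/def2-TZVP//B3LYP-D3(BJ)/def2-SVP in the gas phase, in free energy (low modes after Grimme, 1 atm), above the separated molecules.

One more choice remains, the standard state. For dissolved species, the standard state is the fixed reference concentration at which each molecule is counted when its free energy is quoted. On the molar scale, the harmonic treatment gives a barrier of 17.5 kcal/mol at ωB97M-V/def2-TZVP//B3LYP-D3(BJ)/def2-SVP in the gas phase, in free energy (harmonic, 1 M), above the separated molecules. The Grimme treatment on that same scale comes to a barrier of 18.7 kcal/mol at ωB97M-V/def2-TZVP//B3LYP-D3(BJ)/def2-SVP in the gas phase, in free energy (low modes after Grimme, 1 M), above the separated molecules.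

Last question: where does the step lead, once the ring is closed? The step shows a -70.8 kcal/mol reaction energy at B3LYP-D3(BJ)/def2-SVP in the gas phase, in electronic energy, between the minima at the two ends of the path. It also shows a -71.4 kcal/mol reaction energy at ωB97M-V/def2-TZVP//B3LYP-D3(BJ)/def2-SVP in the gas phase, in electronic energy, between the minima at the two ends of the path.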